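`CC(=O)[C:2]#[N+:6][S-:4].C[C:9](C)=[CH:7]CC#N`

Two bonds have to be made, C2-C7 and S4-C9, and the drawing marks none for breaking: `CC(=O)[C:2]#[N+:6][S-:4].C[C:9](C)=[CH:7]CC#N>>CC(=O)[C:2]1=[N:6][S:4][C:9](C)(C)[C@H:7]1CC#N`. The step drawn here, read from left to right, is a 1,3-dipolar cycloaddition of a nitrile sulfide to an alkene. The nitrile sulfide `CC(=O)[C:2]#[N+:6][S-:4]` carries its reacting atoms in a chain of three: C2, N6 and S4. C2 bears the acetyl group and is drawn with a triple bond to N6. N6 holds the positive formal charge and S4, at the other end of the chain, the negative one. The alkene `C[C:9](C)=[CH:7]CC#N` brings the double bond C7-C9. C9 bears two methyl groups; C7 bears one hydrogen and a cyanomethyl group. The labels pair the ends of the chain with the ends of the double bond: C2 is joined to C7, and S4 to C9. In this way C2, N6, S4, C9 and C7 come to form one ring. C7-C9 drops to a single bond. C2-N6 is drawn triple on the left of the arrow and double on the right. The drawn product `CC(=O)C1=NSC(C)(C)[C@H]1CC#N` has a five-membered ring, with the acetyl group and the cyanomethyl group on neighbouring ring carbons, and a ring carbon next to the sulfur bears the two methyl groups.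

What the drawing leaves open is a matter of energies and bond orders. In what follows, barriers are counted from the complex of the two partners; unless something else is named they are given in electronic energy, in the gas phase, at B3LYP-D3(BJ)/def2-SVP. Likewise, the bond orders are of Wiberg's kind, in the IAO basis. Where on the path does the transition state lie? The transition state lies at 27% of the stretch of the path in which the bonds change. How high does the transition state stand? The calculation puts the climb at a barrier of 12.5 kcal/mol in electronic energy above the complex of the two partners at B3LYP-D3(BJ)/def2-SVP in the gas phase. Beside it stands a barrier of 15.9 kcal/mol in electronic energy above the complex of the two partners at ωB97M-V/def2-TZVP//B3LYP-D3(BJ)/def2-SVP in the gas phase. How far have the bond changes come at the transition state? Judged by how far the bond changes have come at the transition state, 24% on average (under 40% early, over 60% late), the transition state is early; the per cent of the stretch says where it lies on the way, which is another measure. The path runs in one stage.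

The atoms to look at next are the pairs C2 with C7 and S4 with C9. At 50% of the stretch of the path in which the bonds change the electronic energy at B3LYP-D3(BJ)/def2-SVP in the gas phase is 4.0 kcal/mol above the complex of the two partners, with C2-C7 at 1.82 Å (bond order 0.71), S4-C9 at 2.80 Å (0.45). C2 and C7, S4 and C9 remain the atoms to look at. At 100% of that stretch the energy is -29.3 kcal/mol, with C2-C7 at 1.53 Å (bond order 0.97), S4-C9 at 2.13 Å (0.83). The point at 100% of that stretch is not the path's end: its energy stands 7.8 kcal/mol above the minimum at the product end of the path. The step has a reaction energy of -37.1 kcal/mol in electronic energy between the minima at the two ends of the path at B3LYP-D3(BJ)/def2-SVP in the gas phase. For steps of this kind the more reliable ωB97M-V/def2-TZVP puts the reaction energy about 10 kcal/mol lower than B3LYP-D3(BJ)/def2-SVP does, which would make it about -47 kcal/mol for this step.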